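Let us start with what is drawn on the board. Our substrate is `C[CH:5](C)[CH2:2][F:4]`. C2 is a methylene end that carries F4, and its neighbour C5 carries two methyl groups and H5. The other partner is `C[N:6](C)C`, with three methyl groups on N6. As drawn, the whole change reads `C[N:6](C)C.C[CH:5](C)[CH2:2][F:4]>>C[NH+:6](C)C.C[C:5](C)=[CH2:2].[F-:4]`. As drawn, from left to right, this step is an E2 elimination from an alkyl halide with an amine as the base.

We can count the changes straight off the drawing. N6-H5 forms, H5-C5 breaks and C2-F4 breaks, while C5-C2 rises to a double bond. Two neutral molecules go in. A cation on N6, a fluoride anion and a neutral alkene come out. The saddle point in the calculation is anti: H5 and F4 lie on opposite sides of C5-C2.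

Now let us put our questions on the board. How high is this saddle point? From which starting point do we count it? What do other levels make of the same structures? And where does the step end?

We need a convention before any number: unless something else is named, barriers are counted from the separated molecules and given in electronic energy, in a conductor-like polarizable continuum model of acetonitrile, at ωB97M-V/def2-TZVP//B3LYP-D3(BJ)/ma-def2-SVP (with p functions on hydrogen); the geometries were optimised in that medium too. The calculation arrives at a barrier that comes to 37.5 kcal/mol in electronic energy above the separated molecules at ωB97M-V/def2-TZVP//B3LYP-D3(BJ)/ma-def2-SVP (with p functions on hydrogen) in a conductor-like polarizable continuum model of acetonitrile. The two partners can also meet beforehand and form a complex, and that gives us a second zero. The same saddle point carries a barrier that comes to 39.8 kcal/mol in electronic energy above the complex of the two partners at ωB97M-V/def2-TZVP//B3LYP-D3(BJ)/ma-def2-SVP (with p functions on hydrogen) in a conductor-like polarizable continuum model of acetonitrile. Now we look at the gap between the two zeros at the level of the geometries, where counted from the complex of the two partners the barrier in electronic energy at B3LYP-D3(BJ)/ma-def2-SVP (with p functions on hydrogen) in a conductor-like polarizable continuum model of acetonitrile is 2.5 kcal/mol higher than counted from the separated molecules. The depth of the complex is no sharp number here: in a double-zeta basis close partners borrow each other's basis functions, and that lowers both the complex and the transition state by a few kcal/mol against the separated molecules.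

Let us now change only the method, leaving every structure as it stands. Keeping the structures of the saddle point and of the minima on both sides as B3LYP-D3(BJ)/ma-def2-SVP (with p functions on hydrogen) gave them, the barrier in electronic energy above the separated molecules in a conductor-like polarizable continuum model of acetonitrile is 26.5 kcal/mol at B3LYP-D3(BJ)/ma-def2-SVP (with p functions on hydrogen), 39.2 kcal/mol at M06-2X/def2-TZVP, 33.6 kcal/mol at PBE0-D3(BJ)/def2-TZVP and 37.5 kcal/mol at ωB97M-V/def2-TZVP.

That leaves the far end of the path, with the alkene and the two ions on the board. The step has a 15.2 kcal/mol reaction energy in electronic energy between the minima at the two ends of the path at ωB97M-V/def2-TZVP//B3LYP-D3(BJ)/ma-def2-SVP (with p functions on hydrogen) in a conductor-like polarizable continuum model of acetonitrile. The same path has a 2.1 kcal/mol reaction energy in electronic energy between the minima at the two ends of the path at B3LYP-D3(BJ)/ma-def2-SVP (with p functions on hydrogen) in a conductor-like polarizable continuum model of acetonitrile.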